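`C[Se@@:7]([CH2:5][C:2](c1ccc(Cl)cc1)=[CH2:1])=[O:3]`

Look at the selenium atom, Se7, and you find three groups on it: a methyl group, the oxygen O3 and a methylene carbon, C5. Next to C5 stands C2, which carries a phenyl ring with chlorine in the para position. C2 is also doubly bonded to a terminal methylene carbon, C1. The reaction, with labels on its reacting atoms, is `C[Se@@:7]([CH2:5][C:2](c1ccc(Cl)cc1)=[CH2:1])=[O:3]>>C[Se:7][O:3][CH2:1][C:2](c1ccc(Cl)cc1)=[CH2:5]`. The step drawn here, read from left to right, is a [2,3]-sigmatropic rearrangement of an allylic sulfoxide or selenoxide (the Mislow-Evans type).

What do you have at the start? The reactant `[CH2:1]=[C:2]([CH2:5][Se@:7](C)=[O:3])c1ccc(Cl)cc1` is a neutral selenoxide as drawn, with a double bond between Se7 and O3. Se7 is drawn as a stereocentre. Which atoms react? Five carry labels: C1, C2, C5, O3 and Se7. The methyl group on selenium and the chlorine-bearing ring carry none, and they stay where they are drawn.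

Which bonds change? C1-O3 forms, joining the oxygen to the terminal carbon of the alkene. C5-Se7 breaks, which takes the selenium off the allyl carbon that held it. That is one bond formed and one broken. Three more bonds change their order: C2-C5 rises to a double bond, C1-C2 drops to a single bond, and Se7-O3 drops to a single bond.

What shape do these atoms take on the way across? At the saddle point the reacting atoms form a ring of five atoms.

And what is new in the product `[CH2:5]=[C:2]([CH2:1][O:3][Se:7]C)c1ccc(Cl)cc1`? C1 now bears O3, selenium holds the methyl group and O3, and C5 is the terminal methylene of the alkene.

Electronic energies in the gas phase, barriers from the reactant at its lowest located minimum; both levels on geometries from B3LYP-D3(BJ)/def2-SVP. +0.2 kcal/mol: by so much this step's barrier moves from M06-2X/def2-TZVP, 17.5 kcal/mol, to ωB97M-V/def2-TZVP, 17.7 kcal/mol. For that change the class's median is +0.4 kcal/mol over 99 steps computed alike; eight of ten lie between -0.2 kcal/mol and +1.0 kcal/mol; this step lies inside that span. The class's median move, +0.4 kcal/mol, is small: what counts on a next step of this class computed alike is the allowance: the barrier at M06-2X/def2-TZVP with the median added came within 0.6 kcal/mol of the barrier at ωB97M-V/def2-TZVP in eight of ten or more of these steps. On this step itself 17.5 kcal/mol with the median added gives 17.9 kcal/mol, 0.2 kcal/mol from the 17.7 kcal/mol at ωB97M-V/def2-TZVP: within that allowance; with nothing added the two barriers lie 0.2 kcal/mol apart; this step is one of the 99 steps counted.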